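`CO[Si](OC)(OC)[C:5](=[CH2:4])[CH2:1][S@:8](C)=[O:9]`

Notes to self, groups on the reacting atoms come up front. The alkene carbon C5 carries the trimethoxysilyl group, C4 is the bare methylene end of the double bond, and C1 is the methylene that links C5 to sulfur. S8 bears a methyl group and the oxygen O9. The reaction as drawn: `CO[Si](OC)(OC)[C:5](=[CH2:4])[CH2:1][S@:8](C)=[O:9]>>CO[Si](OC)(OC)[C:5]([CH2:4][O:9][S:8]C)=[CH2:1]`. C4-O9 forms and C1-S8 breaks. C5-C1 rises to a double bond, C4-C5 drops to a single bond and S8-O9 drops to a single bond. The reacting atoms C1, C5, C4, O9 and S8 make a ring of five atoms at the transition state. The step drawn here, read from left to right, is a [2,3]-sigmatropic rearrangement of an allylic sulfoxide or selenoxide (the Mislow-Evans type).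

The forecaster reasoned that bond breaking and bond making should stay synchronous with no strong build-up of charge. It expected the main cost to lie in bending the allyl chain into the ring and lengthening the weak carbon-sulfur bond. The forecaster thought the silyl group on C5 would slightly disfavour the compact ring. For the overall energy, the forecaster reasoned that the strong sulfur-oxygen bond and the carbon-sulfur bond would be traded for a weaker sulfur-oxygen single bond plus a carbon-oxygen single bond. It expected the sulfoxide side to be the more stable one, with the gas phase narrowing the gap somewhat and the product staying above the reactant.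

Now for the energy of the saddle point. Here the level is ωB97M-V/def2-TZVP//B3LYP-D3(BJ)/def2-SVP in the gas phase, energies are told in electronic energy and a barrier is measured from the reactant at its lowest located minimum, save where something else is named. The calculation gives a 24.8 kcal/mol barrier in electronic energy above the reactant at its lowest located minimum at ωB97M-V/def2-TZVP//B3LYP-D3(BJ)/def2-SVP in the gas phase. On the height of that climb, the blind forecast of 24.0 kcal/mol for the barrier in electronic energy above the reactant at its lowest located minimum at ωB97M-V/def2-TZVP//B3LYP-D3(BJ)/def2-SVP in the gas phase came out 0.8 kcal/mol too low, which counts as a hit.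

A second starting point for the count is the minimum at the reactant end of the path. From there the climb comes out as a 24.8 kcal/mol barrier in electronic energy above the minimum at the reactant end of the path at ωB97M-V/def2-TZVP//B3LYP-D3(BJ)/def2-SVP in the gas phase.

Next question: what does the level of theory do to the barrier? Keeping the structures of the saddle point and of the minima on both sides as B3LYP-D3(BJ)/def2-SVP gave them, the barrier in electronic energy above the reactant at its lowest located minimum in the gas phase is 12.9 kcal/mol at B3LYP-D3(BJ)/def2-SVP, 19.5 kcal/mol at B3LYP-D3(BJ)/def2-TZVP, 22.2 kcal/mol at PBE0-D3(BJ)/def2-TZVP, 18.3 kcal/mol at ωB97X-D/def2-SVP and 24.8 kcal/mol at ωB97M-V/def2-TZVP. Now the shifts, each taken from the level of the geometry. Going from B3LYP-D3(BJ)/def2-SVP to B3LYP-D3(BJ)/def2-TZVP//B3LYP-D3(BJ)/def2-SVP, in electronic energy in the gas phase, raises the barrier, counted from the reactant at its lowest located minimum, by 6.6 kcal/mol. Next, going from B3LYP-D3(BJ)/def2-SVP to ωB97X-D/def2-SVP//B3LYP-D3(BJ)/def2-SVP, in electronic energy in the gas phase, raises the barrier, counted from the reactant at its lowest located minimum, by 5.4 kcal/mol. Then, going from B3LYP-D3(BJ)/def2-SVP to PBE0-D3(BJ)/def2-TZVP//B3LYP-D3(BJ)/def2-SVP, in electronic energy in the gas phase, raises the barrier, counted from the reactant at its lowest located minimum, by 9.3 kcal/mol.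

That leaves where the step leads. The step shows a reaction energy that comes to 1.2 kcal/mol in electronic energy between the minima at the two ends of the path at ωB97M-V/def2-TZVP//B3LYP-D3(BJ)/def2-SVP in the gas phase. It also shows a reaction energy that comes to 1.2 kcal/mol in electronic energy between the reactant and the product, each at its lowest located minimum at ωB97M-V/def2-TZVP//B3LYP-D3(BJ)/def2-SVP in the gas phase. The calculation adds a reaction energy that comes to -8.2 kcal/mol in electronic energy between the minima at the two ends of the path at B3LYP-D3(BJ)/def2-SVP in the gas phase. The blind forecast of 7.0 kcal/mol for the reaction energy in electronic energy between the reactant and the product, each at its lowest located minimum at ωB97M-V/def2-TZVP//B3LYP-D3(BJ)/def2-SVP in the gas phase came out 5.8 kcal/mol too high.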